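I start at the reactant end of the path, with the structures. The step as drawn is `CC(=O)/[CH:4]=[CH:8]/[CH2:2][S@@:1](C)=[O:9]>>CC(=O)[C@@H:4]([CH:8]=[CH2:2])[O:9][S:1]C`. I read the left side. C4 carries a carbonyl group and a double bond to C8. C8 is joined to C2, a methylene carbon. C2 is bonded to S1. S1 carries a methyl group and a double bond to O9. O9 is bonded to S1 alone. C4 has no bond to oxygen here.

Now the right side. O9 stands between C4 and S1. C2 is a methylene end, double-bonded to C8. S1 keeps its methyl group. C4 keeps its carbonyl group. The chain of C4, C8 and C2 has its double bond at one side on the left and at the other side on the right.

I write down the changes as drawn. C4-O9 forms. C2-S1 breaks. C8-C2 rises to a double bond. C4-C8 drops to a single bond. S1-O9 drops to a single bond. The step drawn here, read from left to right, is a [2,3]-sigmatropic rearrangement of an allylic sulfoxide or selenoxide (the Mislow-Evans type). C4, C8, C2, S1 and O9 are the reacting atoms. At the transition state they form a ring of five atoms. The shape there is s-cis: the carbonyl group on C4 has its oxygen on the same side of its bond to C4 as the double bond C4-C8.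

I fix my terms now. Barriers are counted from the minimum at the reactant end of the path; unless something else is named they are given in electronic energy, in the gas phase, at B3LYP-D3(BJ)/def2-SVP. By bond order is meant the Wiberg bond order in the IAO basis, by charge the IAO charge.

I look at the gap between C4 and O9, and at C2-S1. At 2% of the stretch of the path in which the bonds change the electronic energy at B3LYP-D3(BJ)/def2-SVP in the gas phase is 3.5 kcal/mol above the minimum at the reactant end of the path, with C4-O9 at 2.65 Å (bond order 0.06), C2-S1 at 1.97 Å (0.73).

I move on to the saddle point. Where does the transition state lie? The transition state comes at 64% of the stretch of the path in which the bonds change. How high is it? The calculation gives a barrier in electronic energy above the minimum at the reactant end of the path at B3LYP-D3(BJ)/def2-SVP in the gas phase that comes to 11.8 kcal/mol. Beside it stands a barrier in electronic energy above the minimum at the reactant end of the path at ωB97M-V/def2-TZVP//B3LYP-D3(BJ)/def2-SVP in the gas phase that comes to 25.9 kcal/mol.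

How far have the bond changes come at this saddle point? Judged by how far the bond changes have come at the transition state, 53% on average (under 40% early, over 60% late), the transition state is central; the per cent of the stretch says where it lies on the way, which is another measure. The path has a single stage. Do C4-O9 and C2-S1 change together, or one after the other? Along the path C4-O9 lags behind C2-S1. Where does each of the two reach its midpoint? C2-S1 is half changed at 50% of the stretch of the path in which the bonds change, and C4-O9 is half changed at 71% of that stretch.

I return to C4-O9 and C2-S1 once more. At 99% of the stretch of the path in which the bonds change the electronic energy at B3LYP-D3(BJ)/def2-SVP in the gas phase is 2.0 kcal/mol above the minimum at the reactant end of the path, with C4-O9 at 1.49 Å (bond order 0.87), C2-S1 at 2.98 Å (0.03). The point at 99% of that stretch is not the path's end: its energy stands 6.5 kcal/mol above the minimum at the product end of the path. The step as a whole has a reaction energy in electronic energy between the minima at the two ends of the path at B3LYP-D3(BJ)/def2-SVP in the gas phase that comes to -4.5 kcal/mol. A basis as small as def2-SVP describes oxidised sulfur poorly. On the same geometries the more reliable ωB97M-V/def2-TZVP gives this step a reaction energy of +4.5 kcal/mol. In electronic energy the step is therefore uphill, not downhill.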